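`N#C[C:4]#[N+:2][O-:8].CC(=O)O[CH:5]=[C:6](C)C`

Five atoms carry the change at the saddle point: C4, N2 and O8 of `N#C[C:4]#[N+:2][O-:8]`, and C5 and C6 of `CC(=O)O[CH:5]=[C:6](C)C`. In the first molecule a cyano group stands on C4, C4 is drawn with a triple bond to N2, and N2 bears the formal positive charge beside the negative O8. In the second molecule C5 holds the acetoxy group and one hydrogen, while C6 holds two methyl groups. The whole step is `N#C[C:4]#[N+:2][O-:8].CC(=O)O[CH:5]=[C:6](C)C>>CC(=O)O[C@H:5]1[O:8][N:2]=[C:4](C#N)[C:6]1(C)C`. Two bonds form: C4-C6 is a new bond and O8-C5 closes. Within the same step C4-N2 drops to a double bond and C6-C5 drops to a single bond. The product `CC(=O)O[C@H]1ON=C(C#N)C1(C)C` is a ring as drawn, with the two methyl groups on the carbon next to the one that bears the cyano group.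

The saddle point and the minima on both sides were optimised at B3LYP-D3(BJ)/def2-SVP in the gas phase; all other levels are single points on those structures. How high is the barrier at the level of the geometries, and what does each other level give for it? How does the reaction energy come out at each of them? As to convention, barriers are counted from the separated molecules; unless something else is named they are given in electronic energy, in the gas phase, at B3LYP-D3(BJ)/def2-SVP.

The optimisation itself yields a 9.5 kcal/mol barrier in electronic energy above the separated molecules at B3LYP-D3(BJ)/def2-SVP in the gas phase. With the dispersion term left out, the result is a 17.7 kcal/mol barrier in electronic energy above the separated molecules at B3LYP/def2-SVP//B3LYP-D3(BJ)/def2-SVP in the gas phase. The second basis set with the dispersion term kept leads to a 7.5 kcal/mol barrier in electronic energy above the separated molecules at B3LYP-D3(BJ)/6-31G(d)//B3LYP-D3(BJ)/def2-SVP in the gas phase. Next comes a 13.5 kcal/mol barrier in electronic energy above the separated molecules at ωB97X-D/def2-SVP//B3LYP-D3(BJ)/def2-SVP in the gas phase. The remaining single point has a 13.7 kcal/mol barrier in electronic energy above the separated molecules at ωB97X-D/6-311+G(d,p)//B3LYP-D3(BJ)/def2-SVP in the gas phase.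

For the ring closure as a whole the optimised structures give a reaction energy in electronic energy between the separate, relaxed molecules of the two sides at B3LYP-D3(BJ)/def2-SVP in the gas phase that comes to -44.2 kcal/mol. The same order of levels continues with a reaction energy in electronic energy between the separate, relaxed molecules of the two sides at B3LYP/def2-SVP//B3LYP-D3(BJ)/def2-SVP in the gas phase that comes to -36.5 kcal/mol. Then stands a reaction energy in electronic energy between the separate, relaxed molecules of the two sides at B3LYP-D3(BJ)/6-31G(d)//B3LYP-D3(BJ)/def2-SVP in the gas phase that comes to -48.4 kcal/mol. It is followed by a reaction energy in electronic energy between the separate, relaxed molecules of the two sides at ωB97X-D/def2-SVP//B3LYP-D3(BJ)/def2-SVP in the gas phase that comes to -53.0 kcal/mol. The list ends with a reaction energy in electronic energy between the separate, relaxed molecules of the two sides at ωB97X-D/6-311+G(d,p)//B3LYP-D3(BJ)/def2-SVP in the gas phase that comes to -51.9 kcal/mol.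

Now the shifts against the level of the geometries. At B3LYP-D3(BJ)/def2-SVP, in electronic energy, the D3(BJ) dispersion term lowers the barrier, counted from the separated molecules, by 8.1 kcal/mol. In electronic energy in the gas phase, the change from B3LYP-D3(BJ)/def2-SVP to B3LYP-D3(BJ)/6-31G(d)//B3LYP-D3(BJ)/def2-SVP lowers the barrier, counted from the separated molecules, by 2.1 kcal/mol. In electronic energy in the gas phase, the change from B3LYP-D3(BJ)/def2-SVP to ωB97X-D/def2-SVP//B3LYP-D3(BJ)/def2-SVP raises the barrier, counted from the separated molecules, by 3.9 kcal/mol. In electronic energy in the gas phase, the change from B3LYP-D3(BJ)/def2-SVP to ωB97X-D/6-311+G(d,p)//B3LYP-D3(BJ)/def2-SVP raises the barrier, counted from the separated molecules, by 4.2 kcal/mol.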